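`N#C[C:1]#[N+:6][O-:2].COC(=O)[C:9](SC)=[CH2:8]`

One partner carries a cyano group on C1, and the other carries a methyl ester group and a methylthio group on C9, as the drawn reaction shows: `N#C[C:1]#[N+:6][O-:2].COC(=O)[C:9](SC)=[CH2:8]>>COC(=O)[C@@:9]1(SC)[C:1](C#N)=[N:6][O:2][CH2:8]1`.

In the cyano-bearing partner, C1 is triply bonded to N6, N6 bears a formal positive charge, and O2, the terminal oxygen on N6, bears a formal negative charge. The chain of C1, N6 and O2 is the working part of a nitrile oxide, and the cyano group stands directly on its carbon end. In the ester-bearing partner, C9 is doubly bonded to C8, a methylene end with two hydrogens and no other substituent. Both substituents of this alkene stand on C9: the carbonyl carbon of the ester and the sulfur of the methylthio group are each bonded directly to it.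

The drawn product shows how the ends pair up. C1 is joined to C9 and O2 is joined to C8, so a five-membered ring closes, holding one oxygen, one nitrogen and three carbons. In that product C9 is a quaternary stereocentre, bonded to the ester group, the methylthio group, C1 and C8. C1 still carries its cyano group and is doubly bonded to N6, and the formal charges of the cyano-bearing partner are gone. No atom is lost: the product contains every atom of both partners. The saddle point of this step has the reacting atoms in a ring of five, with the ester carbonyl group s-trans to the reacting C9-C8 double bond.

Energies are electronic, at B3LYP-D3(BJ)/def2-SVP; the barrier is counted from the complex of the two partners; each number in a solvent rests on single points at the gas-phase geometries and is set against the gas phase; 0.5 kcal/mol or less counts as about the same.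

The calculation finds a barrier of 16.5 kcal/mol in the gas phase.

With the conductor-like model, acetonitrile raises the barrier by 0.5 kcal/mol; toluene raises it by 0.2 kcal/mol: both count as about the same as in the gas phase.

With SMD, acetonitrile raises the barrier by 1.0 kcal/mol; toluene raises it by 0.8 kcal/mol.

For toluene SMD leaves the barrier 0.6 kcal/mol above the conductor-like model's, the larger of the two gaps between the models.

The charges are IAO charges.

The labelled atoms are C1, N6 and O2 on the cyano-bearing partner and C9 and C8 on the ester-bearing partner; C1-C9 and O2-C8 form as new bonds, C1-N6 drops to a double bond and C9-C8 drops to a single bond.

Signs aside, the labelled atoms bear 0.23 e less charge at the transition state than at the reactant end of the path.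

Take 100 steps computed alike whose labelled atoms bear over 0.10 e less charge, signs aside, at the transition state: acetonitrile in the conductor-like model lowers the barrier in 31 of them, leaves it about the same in 38 and raises it in 31; this step is among the 38 with about the same barrier; in SMD acetonitrile raises this step's barrier.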